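Two molecules, one new ring, four ways to close it. I start from the same pair every time: the diene `Cl/[CH:5]=[CH:9]\[CH:4]=[CH2:2]` and the aldehyde `O=C/[CH:3]=[CH:1]/Cl`. I read the labels. The diene has its ends at C2 and C5, and its chlorine stands on C5. The aldehyde has its alkene carbons at C1 and C3, with chlorine on C1 and the aldehyde group on C3. On every path, the reacting atoms form a ring of six atoms.

The fork comes in two branches. On the ortho pairing, C2-C1 forms and C5-C3 forms: `Cl/[CH:5]=[CH:9]\[CH:4]=[CH2:2].O=C/[CH:3]=[CH:1]/Cl>>O=C[C@H:3]1[C@H:5](Cl)[CH:9]=[CH:4][CH2:2][C@@H:1]1Cl`. On the meta pairing, C2-C3 forms and C5-C1 forms: `Cl/[CH:5]=[CH:9]\[CH:4]=[CH2:2].O=C/[CH:3]=[CH:1]/Cl>>O=C[C@H:3]1[CH2:2][CH:4]=[CH:9][C@@H:5](Cl)[C@@H:1]1Cl`. I check what that does to the drawn product. In the ortho product, C3 stands between the two chlorine-bearing carbons, C5 and C1. In the meta product, C5 and C1 are neighbours.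

Each pairing then goes by two names, endo and exo. The bonds stay the same, and the two products of a pairing differ in the drawn configuration at C5. Ortho gives `O=C[C@H]1[C@H](Cl)C=CC[C@@H]1Cl` as endo and `O=C[C@H]1[C@@H](Cl)C=CC[C@@H]1Cl` as exo. Meta gives `O=C[C@H]1CC=C[C@@H](Cl)[C@@H]1Cl` as exo and `O=C[C@H]1CC=C[C@H](Cl)[C@@H]1Cl` as endo. That makes four products in all.

The rest of the bond work is shared. C4-C9 rises to a double bond. C2-C4 drops to a single bond, C9-C5 drops to a single bond, and C1-C3 drops to a single bond.

I fix my terms now: the bond orders are of Wiberg's kind, in the IAO basis and the charges are IAO charges, at B3LYP-D3(BJ)/def2-SVP.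

Three things are open. How far has each new bond come at each transition state? How high is each barrier? Which pairing and which name go with which height?

I commit to the geometry and take the ortho pairing, with its new bonds C2-C1 and C5-C3. The optimised structures have C2-C1 at 2.04 Å and C5-C3 at 2.49 Å at the transition state of the endo ortho path. Beside that stands C2-C1 at 2.01 Å and C5-C3 at 2.63 Å at the transition state of the exo ortho path.

Then the meta pairing, with its new bonds C2-C3 and C5-C1. Here the optimised structures have C2-C3 at 2.41 Å and C5-C1 at 2.16 Å at the transition state of the exo meta path. Beside that stands C2-C3 at 2.40 Å and C5-C1 at 2.15 Å at the transition state of the endo meta path.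

Now the heights. Energies are given in electronic energy at ωB97M-V/def2-TZVP//B3LYP-D3(BJ)/def2-SVP in the gas phase, unless something else is named, and a barrier is counted from the separated molecules. For the first ortho structure, the calculation gives a 24.2 kcal/mol barrier in electronic energy above the separated molecules at ωB97M-V/def2-TZVP//B3LYP-D3(BJ)/def2-SVP in the gas phase on the endo ortho path. The other ortho structure comes to a 27.3 kcal/mol barrier in electronic energy above the separated molecules at ωB97M-V/def2-TZVP//B3LYP-D3(BJ)/def2-SVP in the gas phase on the exo ortho path. I move to the meta pairing, which has a 26.5 kcal/mol barrier in electronic energy above the separated molecules at ωB97M-V/def2-TZVP//B3LYP-D3(BJ)/def2-SVP in the gas phase on the exo meta path. The other meta structure comes to a 25.9 kcal/mol barrier in electronic energy above the separated molecules at ωB97M-V/def2-TZVP//B3LYP-D3(BJ)/def2-SVP in the gas phase on the endo meta path.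

All four heights stand, and I can turn to the verdict. The endo ortho path is favoured over the endo meta path, of the paths computed. Between those two, going from the endo meta path to the endo ortho path lowers the barrier in electronic energy above the separated molecules at ωB97M-V/def2-TZVP//B3LYP-D3(BJ)/def2-SVP in the gas phase by 1.7 kcal/mol, from 25.9 kcal/mol to 24.2 kcal/mol. Inside the ortho pairing, going from the exo ortho path to the endo ortho path lowers the barrier in electronic energy above the separated molecules at ωB97M-V/def2-TZVP//B3LYP-D3(BJ)/def2-SVP in the gas phase by 3.1 kcal/mol, from 27.3 kcal/mol to 24.2 kcal/mol. Over all four, I note a range of 3.1 kcal/mol between the lowest and the highest value of the barrier in electronic energy above the separated molecules at ωB97M-V/def2-TZVP//B3LYP-D3(BJ)/def2-SVP in the gas phase in the series.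

Now the transition states side by side, one question at a time. Where do they stand along the path? The transition state is early in all four paths. Which new bond has come further on the ortho pairing? At the transition state of the endo ortho path, C2-C1 is further along than C5-C3, and at the transition state of the exo ortho path, C5-C3 is less advanced than C2-C1.

Next, what charge do C1 and C3 carry at each saddle point? The ortho pairing shows -0.10 e on C1 at the transition state of the endo ortho path and -0.20 e on C3. The other ortho structure has -0.09 e on C1 at the transition state of the exo ortho path and -0.22 e on C3. The meta pairing shows -0.11 e on C1 at the transition state of the exo meta path and -0.20 e on C3. The other meta structure has -0.12 e on C1 at the transition state of the endo meta path and -0.19 e on C3.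

I take one more look at the two paths of the verdict. The calculation also has a 16.5 kcal/mol barrier in electronic energy above the separated molecules at B3LYP-D3(BJ)/def2-SVP in the gas phase on the endo ortho path. Beside it stands an 18.2 kcal/mol barrier in electronic energy above the separated molecules at B3LYP-D3(BJ)/def2-SVP in the gas phase on the endo meta path.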